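Note to self, bonds for this step, reading `C=C[N:8]=[N+:5]=[N-:6].C[C:1]#[C:4]C1OCCO1>>C=C[n:8]1[n:5][n:6][c:1](C)[c:4]1C1OCCO1`: N8-C4 and N6-C1 are the two that form, and nothing is drawn as breaking outright. The step drawn here, read from left to right, is a 1,3-dipolar cycloaddition of an azide to an alkyne.

On the left, N8 carries the vinyl group and stands at one end of the chain N8, N5, N6. In the other partner, C1 carries the methyl group and C4 carries the ring with two oxygens. On the right, N8 is bonded to C4 and N6 to C1, which closes a five-membered ring of N8, N5, N6, C1 and C4. C4-C1, drawn as a triple bond on the left, stands inside that ring on the right, and so does N5-N6. The vinyl group and the oxygen ring come through the drawing unchanged.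

Now the levels. One optimisation at B3LYP-D3(BJ)/def2-SVP supplies the saddle point and the minima on both sides, and B3LYP/def2-SVP and B3LYP/6-31G(d) are single points on those geometries. How far does the barrier shift on going to each single point? How high is it at each level? And what happens to the reaction energy? Convention for these notes: unless the sentence names something else, read every energy as electronic energy at B3LYP-D3(BJ)/def2-SVP in the gas phase and every barrier as measured from the complex of the two partners.

Shifts go first, starting with the single point that keeps the basis set. From B3LYP-D3(BJ)/def2-SVP to B3LYP/def2-SVP//B3LYP-D3(BJ)/def2-SVP the barrier, counted from the complex of the two partners, rises by 1.6 kcal/mol; both barriers are in electronic energy in the gas phase. Next comes the single point with the other basis set. From B3LYP-D3(BJ)/def2-SVP to B3LYP/6-31G(d)//B3LYP-D3(BJ)/def2-SVP the barrier, counted from the complex of the two partners, moves by 0.5 kcal/mol: the two values count as about the same (this shift includes the effect of dropping the dispersion correction); both barriers are in electronic energy in the gas phase.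

Now the barriers themselves, in the same order, beginning with the level of the optimisation. The calculation assigns this saddle point an 18.5 kcal/mol barrier above the complex of the two partners, in electronic energy at B3LYP-D3(BJ)/def2-SVP in the gas phase. The single point that keeps the basis set gives a 20.1 kcal/mol barrier above the complex of the two partners, in electronic energy at B3LYP/def2-SVP//B3LYP-D3(BJ)/def2-SVP in the gas phase. The remaining single point gives a 19.0 kcal/mol barrier above the complex of the two partners, in electronic energy at B3LYP/6-31G(d)//B3LYP-D3(BJ)/def2-SVP in the gas phase.

The reaction energies get their own entry, again in that order, and they cover the whole path from the complex to the minimum with the closed ring. The optimisation level has a reaction energy of -66.6 kcal/mol between the minima at the two ends of the path, in electronic energy at B3LYP-D3(BJ)/def2-SVP in the gas phase. The single point that keeps the basis set has a reaction energy of -63.8 kcal/mol between the minima at the two ends of the path, in electronic energy at B3LYP/def2-SVP//B3LYP-D3(BJ)/def2-SVP in the gas phase. The remaining single point has a reaction energy of -65.2 kcal/mol between the minima at the two ends of the path, in electronic energy at B3LYP/6-31G(d)//B3LYP-D3(BJ)/def2-SVP in the gas phase.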